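Each of the two molecules here carries its oxygen on a carbon that reacts: `O=[C:4]=[CH2:1].CCO[CH:2]=[CH2:6]>>CCO[C@@H:2]1[CH2:1][C:4](=O)[CH2:6]1`. As drawn, from left to right, this step is a [2+2] cycloaddition of a ketene with an alkene to a cyclobutanone.

The ketene `[CH2:1]=[C:4]=O` is a chain of three heavy atoms: a methylene carbon, C1, doubly bonded to C4, and C4 doubly bonded to oxygen. C4 bears no hydrogen, and its two neighbours are C1 and that oxygen. C1 bears two hydrogens and is bonded to no other heavy atom. The alkene `[CH2:6]=[CH:2]OCC` is ethyl vinyl ether, with its double bond between C2 and C6. C2 bears one hydrogen and the ethoxy group, attached through the ether oxygen. C6 is a bare methylene end with two hydrogens. Hydrogen is all that sits on C1 and C6, and the two carbons that carry oxygen are C4 and C2.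

Each new bond joins a carbon with oxygen on it to a methylene end. C1, the methylene end of the ketene, bonds to C2, the carbon bearing the ethoxy group: C1-C2 forms. C4, the carbon bearing the ketene oxygen, bonds to C6, the methylene end of the alkene: C4-C6 forms. C1-C4 drops to a single bond, and C6-C2 drops to a single bond. The carbon-oxygen double bond on C4 stays as drawn, the ethoxy group stays on C2, and no bond to hydrogen changes.

The product `CCO[CH:2]1[CH2:1][C:4](=O)[CH2:6]1` has a new ring of four carbons, with a ketone at C4 and the ethoxy group at C2.

B3LYP-D3(BJ)/def2-SVP for energies, geometries and harmonic frequencies alike, ideal gases at 298.15 K and 1 atm each; in this class two molecules meet at the saddle point, and barriers count from the separated molecules. A Gibbs free energy of activation adds to the electronic barrier the changes in zero-point energy, thermal enthalpy and, times minus the temperature, entropy. The barrier goes from 16.9 kcal/mol in electronic energy to 30.5 kcal/mol in free energy: by +13.6 kcal/mol. The entropy term alone comes to +12.2 kcal/mol: at the saddle point two molecules move as one unit, and free motion has turned into vibration. In the 86 reactions counted for this class the median correction is +14.1 kcal/mol, four in five from +12.9 kcal/mol to +14.9 kcal/mol; here it lies inside that range. Among these reactions a correction of +14.1 kcal/mol brought the electronic barrier to the one in free energy, within a margin of 1.2 kcal/mol, in at least four cases in five. Here: 16.9 kcal/mol plus 14.1 kcal/mol makes 31.0 kcal/mol, against 30.5 kcal/mol computed: 0.5 kcal/mol apart, inside the margin.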